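`C1CC1[C:4]#[N+:8][O-:6].COC[C:3]#[CH:1]`

The ring of atoms in which the bonds change has five members, C4, N8, O6, C1 and C3, and two molecules supply them in the reaction `C1CC1[C:4]#[N+:8][O-:6].COC[C:3]#[CH:1]>>COC[c:3]1[c:4](C2CC2)[n:8][o:6][cH:1]1`. One molecule is cyclopropyl nitrile oxide: C4 carries a cyclopropyl ring and is triple-bonded to N8, which bears a formal positive charge, and N8 carries O6, which bears a formal negative charge. The other is methyl propargyl ether, whose carbon-carbon triple bond runs between C3 and C1. C1 is the terminal carbon and bears one hydrogen, while C3 bears a methylene group that is joined to the methoxy oxygen. Two bonds form: C4-C3 joins the carbon end of the three-atom unit to the substituted alkyne carbon, and O6-C1 joins its oxygen end to the terminal alkyne carbon. What is new in the product is the isoxazole ring closed by these two bonds; in that ring C4 bears the cyclopropyl ring, C3 the methoxymethyl group and C1 its hydrogen.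

We have computed 47 reactions of this reaction's class ourselves and counted them into a card (the numbers of one class's reactions, counted together); as drawn, each of them is a 1,3-dipolar cycloaddition of a nitrile oxide to an alkyne; all of them pair a nitrile oxide with a terminal alkyne; for each the path counted is the one that bonds the substituted carbon of the alkyne to the carbon end of the dipole. Measured from the separated molecules, every barrier here is an electronic energy at ωB97M-V/def2-TZVP//B3LYP-D3(BJ)/def2-SVP in the gas phase. Eight of ten barriers of the card lie between 10.7 kcal/mol and 16.7 kcal/mol; the median is 14.2 kcal/mol. For a member left out, the estimate by the others' median lies 1.9 kcal/mol from its calculated barrier on the mean; it comes within two kcal/mol for 66% of the members. The estimate for this reaction is 14.4 kcal/mol: the median of the members beside it. For this reaction the calculation gives a barrier of 13.7 kcal/mol. That lies inside the span of the card's middle eight tenths. By 0.7 kcal/mol the estimate is too high: a miss smaller than the card's mean error, 1.9 kcal/mol. At the saddle point, in eight of ten of the card's reactions C4-C3 measures between 2.20 Å and 2.29 Å; the card's estimate is 2.25 Å, the calculated length 2.25 Å; in eight of ten of the card's reactions O6-C1 measures between 2.26 Å and 2.39 Å; the card's estimate is 2.33 Å, the calculated length 2.30 Å.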